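The bonds to be made and broken are read off by their atom labels in `C#C[CH-:2][NH+:9]=[CH2:4].C[CH3:1]>>C#C[CH2:2][NH:9][CH2:4][CH2:1]C`. What changes in this step is this: a carbon-carbon bond forms, a carbon-hydrogen bond forms, a carbon-hydrogen bond breaks and a carbon-nitrogen double bond becomes a single bond; the class of this step holds steps that start from two molecules, taken from a public data set and computed anew, that share one pattern of such changes with it. In the steps of one class the same bonds change and the same ones share an atom; the members have at most 9 non-hydrogen atoms.

The charged molecule, `C#C[CH-:2][NH+:9]=[CH2:4]`, is an open chain of five non-hydrogen atoms. At one end stands the ethynyl group, bonded to C2. C2 bears one hydrogen and a formal negative charge, and it is bonded to N9. N9 bears one hydrogen and a formal positive charge, and a double bond joins it to C4, a methylene end. The two formal charges lie on neighbouring atoms, and the molecule as a whole is neutral. The other molecule is ethane, `C[CH3:1]`. C1 is one of its two methyl carbons: it bears H1 and two further hydrogens and is bonded to the other methyl group. C1-H1 breaks. C2-H1 forms, on the carbon that bears the negative charge. C4-C1 forms, on the methylene end of the chain. C4-N9 drops to a single bond. All four changes belong to the same step. In the product, `C#C[CH2:2][NH:9][CH2:4][CH2:1]C`, C2 bears two hydrogens and the ethynyl group, N9 is a neutral amine nitrogen with one hydrogen, C4 is a methylene carbon between N9 and C1, and C1 bears two hydrogens and the methyl group.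

The two barriers told here count from the separated molecules; in this class two molecules meet at the saddle point; all at B3LYP-D3(BJ)/def2-SVP, geometries and harmonic frequencies too, as ideal gases at 298.15 K and 1 atm each. Three terms lead from the electronic barrier to the free energy of activation: zero-point energy, thermal enthalpy, and minus the temperature times the entropy, each as a change. This step's barrier: 41.7 kcal/mol in electronic energy, 50.9 kcal/mol in free energy; the correction is +9.2 kcal/mol. By itself the entropy term is +10.9 kcal/mol: two molecules that moved freely are one unit at the saddle point, and that motion is now vibration. 47 steps counted for the class: a median correction of +9.7 kcal/mol, four in five between +8.0 kcal/mol and +11.7 kcal/mol; this step's correction lies inside that range. Adding 9.7 kcal/mol to the electronic barrier of each of these steps gave the one in free energy to within 2.0 kcal/mol in at least four cases in five: the margin to keep. This step's own sum, 51.4 kcal/mol, misses the computed 50.9 kcal/mol by 0.5 kcal/mol: inside the margin.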